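In `[H]/N=[C:7](/C)[C:2](=[O:3])[C:9]#C>>[O+:3]#[C-:2].[H]/N=[C:7](/C)[C:9]#C`, the bond to be made is C7-C9 and the bonds to be broken are C2-C7 and C2-C9. In this step a carbon-carbon bond forms, two carbon-carbon bonds break and a carbon-oxygen double bond becomes a triple bond; the steps of its class, steps that start from one molecule, taken from two public data sets and computed anew, all share this pattern of bonds between the same elements. Membership goes by the changing bonds and by which of them share an atom, not by what else the molecule bears; the largest member has 10 non-hydrogen atoms.

What is the starting molecule? It has seven non-hydrogen atoms and no ring as drawn. It is a ketone: C2 carries a double bond to O3 and single bonds to C7 and C9, and it bears no hydrogen.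

What stands at C7? C7 is an imine carbon. It bears a methyl group and a double bond to a nitrogen that carries one hydrogen.

What stands at C9? C9 is one end of a carbon-carbon triple bond, and the other carbon of that triple bond, which has no label, carries one hydrogen.

How are the reacting atoms linked? C7 and C9 are each bonded to C2 and have no bond to each other. All the bonds that change meet at C2 or join its two carbon neighbours.

What shape do the reacting atoms take at the saddle point? C2, C7 and C9 form a ring of three atoms there, and O3 lies outside it.

What is new in the products? One molecule has become two. C7 now bears C9 directly, which puts the ethynyl group on the imine carbon. C2 now bears O3 alone, as carbon monoxide, drawn with a formal negative charge on C2 and a formal positive charge on O3.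

The two barriers are taken from the minimum at the reactant end of the path; one level serves throughout, B3LYP-D3(BJ)/def2-SVP, for geometries and harmonic frequencies too; free energies are for an ideal gas at 1 atm, 298.15 K; in this class one molecule passes through the saddle point. To the electronic barrier are added the changes in zero-point energy and thermal enthalpy and the entropy term, which is minus the temperature times the change in entropy. This step's barrier goes from 81.1 kcal/mol in electronic energy to 77.6 kcal/mol in free energy: by -3.5 kcal/mol. By itself the entropy term is -0.6 kcal/mol: on one molecule's way to the saddle point, translation and nearly all rotation stay as they were. Counted over 36 of the class's steps, the correction has a median of -3.1 kcal/mol; the middle four fifths reach from -4.4 kcal/mol to -2.2 kcal/mol; the step told here lies inside that range. To estimate a further step of this class, take 3.1 kcal/mol off its electronic barrier and expect to be within 1.3 kcal/mol, as for at least four in five counted steps. For this step the median correction gives 78.0 kcal/mol, the computed barrier 77.6 kcal/mol: a gap of 0.4 kcal/mol, inside the margin.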